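`N#C[C:1]#[N+:4][O-:8].CC[C:6](C=O)=[CH2:2]`

I start with the ring. Five atoms take part: C1, N4 and O8 from one partner, C2 and C6 from the other. I trace it round: C1 to C2, C2 to C6, C6 to O8, O8 to N4, N4 back to C1. That is the loop in which everything happens.

Now the molecules. The three-atom partner is `N#C[C:1]#[N+:4][O-:8]`. C1 carries a cyano group and is drawn with a triple bond to N4. N4 has the formal positive charge, O8 the negative one. The two-atom partner is `CC[C:6](C=O)=[CH2:2]`. C2 is the methylene end. C6 bears an ethyl group and an aldehyde group. The product is `CC[C@:6]1(C=O)[O:8][N:4]=[C:1](C#N)[CH2:2]1`, a five-membered ring with a stereocentre at C6.

I list the changes. C1-C2 forms. O8-C6 forms. C1-N4 drops to a double bond. C2-C6 drops to a single bond. N4-O8 is drawn single on both sides, and I leave it there.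

What is open? Where on the path does the transition state lie? How high is it? Do the two new bonds close in one motion or one after the other? I commit to nothing yet. I walk the path.

Two conventions I fix now. On energies: unless something else is named, an energy here is an electronic energy at B3LYP-D3(BJ)/def2-SVP in the gas phase, and a barrier is counted from the complex of the two partners. On bonding: bond orders are Wiberg bond orders in the IAO basis and charges are IAO charges.

I begin at the reactant end and look at the two gaps across the ring, carbon to carbon and oxygen to carbon. The calculation finds that at 4% of the stretch of the path in which the bonds change the electronic energy at B3LYP-D3(BJ)/def2-SVP in the gas phase is 8.1 kcal/mol above the complex of the two partners, with C1-C2 at 2.50 Å (bond order 0.08), O8-C6 at 2.66 Å (0.04).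

Next question: where is the top? In the computed path the transition state comes at 23% of the stretch of the path in which the bonds change. And its character: judged by how far the bond changes have come, the transition state is early. The climb comes out as an 11.5 kcal/mol barrier in electronic energy above the complex of the two partners at B3LYP-D3(BJ)/def2-SVP in the gas phase. A second treatment on the same geometries has a 14.2 kcal/mol barrier in electronic energy above the complex of the two partners at ωB97M-V/def2-TZVP//B3LYP-D3(BJ)/def2-SVP in the gas phase.

I go over the top and keep my eye on the same two gaps. What do the methylene carbon and the substituted carbon each hold by then? On the product side of the saddle, at 48% of the stretch of the path in which the bonds change the electronic energy at B3LYP-D3(BJ)/def2-SVP in the gas phase is 1.7 kcal/mol above the complex of the two partners, with C1-C2 at 1.82 Å (bond order 0.71), O8-C6 at 2.30 Å (0.35).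

That leaves the question of sequence. How does the path itself look? Computed, the path has a single stage. I ask each new bond where its own midpoint falls. For the carbon-carbon bond, C1-C2 reaches half of its change at 36% of the stretch of the path in which the bonds change. For the oxygen-carbon bond, O8-C6 reaches half of its change at 60% of that stretch. As for the sequence, along the path O8-C6 lags behind C1-C2.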